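Let us put the whole step on the board: `Clc1ccc([C@@](c2cccnc2)(c2cnc(Cl)s2)[OH:7])cc1.Cn1cc[n+:2]([C:4](C)=O)c1.CC(=O)[O-:9]>>C[C:4](=O)[O:7][C@](c1ccc(Cl)cc1)(c1cccnc1)c1cnc(Cl)s1.CC(=O)[OH:9].Cn1cc[n:2]c1`

We begin with the neighbours of the reacting atoms. O7 is the hydroxyl oxygen of a tertiary alcohol, and the carbon bearing it carries three rings: a chlorophenyl ring, a pyridine ring and a chlorinated thiazole ring. H7 is the hydroxyl hydrogen on O7. C4 is the carbonyl carbon of an acetyl group, so its neighbours are a methyl carbon, a carbonyl oxygen and N2. N2 belongs to the imidazolium ring and carries the formal positive charge as drawn, and the other ring nitrogen bears a methyl group. O9 is the acetate oxygen with the formal negative charge.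

The step is an acyl transfer from an acyl imidazolium ion to an alcohol, with a carboxylate taking the proton.

On the board, O7-C4 forms, H7-O9 forms, C4-N2 breaks and O7-H7 breaks. On the product side the acetyl group sits on O7, the former H7 sits on O9, and N2 is a neutral ring nitrogen.

That leaves us with questions about the saddle point. Where does H7 stand between O7 and O9? How close has O7 come to C4, and how much of C4-N2 remains?

We take H7 now and draw three columns. The calculation returns O7-H7 measuring 1.01 Å at the path's reactant end. The middle column holds O7-H7 at 1.44 Å at the saddle point, with an H7-O9 distance of 1.06 Å in the transition state. The right-hand column holds H7-O9 at 0.98 Å at the path's end.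

Now we do the same for C4. The left-hand column holds C4-N2 at 1.46 Å at the path's reactant end. In the middle we write C4-N2 at 1.52 Å at the transition state, with an O7-C4 distance of 1.97 Å at the transition state. On the right goes O7-C4 at 1.38 Å at the product end of the path.

Lengths alone leave us comparing different kinds of bond, so we want a second measure. For this, GFN2-xTB gave the Wiberg bond orders. What do the two bonds at H7 look like on that measure? The computed structure has an O7-H7 bond order of 0.18 at the transition state, beside an H7-O9 bond order of 0.65. And the two bonds at C4? Here we read an O7-C4 bond order of 0.34, beside a C4-N2 bond order of 0.82.

How high is this saddle point? For the energies, the scale is gas-phase electronic energy, from the minimum at the start of the path; in that minimum the molecules form one complex. The origin of both energies and geometries is a neural network potential, OrbMol v2. The potential mimics ωB97M-V/def2-TZVPD. A small network taught on similar steps at the potential's target DFT level corrected the electronic energies. For this step the calculation arrives at a barrier of 11.4 kcal/mol. The barrier counts from a single conformer and arrangement of the partners, and a lower one is not ruled out.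

And where do the products lie? On the board we close with an energy change of -10.9 kcal/mol from start to end of the path, where the products stay together as one complex. Zero-point energy is left out of the electronic energies, and a hydrogen moves in this step. At the end of this path the imidazole has left the carbon; a shallow tetrahedral adduct on the way is not ruled out at the reference level.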